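We put the step on the board: `CC(=O)OCC[C@@H](C)[C:6](CC/C(=C/Cl)C(Cl)Cl)=[O:7].[IrH+:5]1<-2<-3<-4<-5(<-[NH:1](C)CC[O:2]1)<-[cH]1[cH]2[cH]3[cH-]5[cH]41>>CC(=O)OCC[C@@H](C)[C@H:6](CC/C(=C/Cl)C(Cl)Cl)[OH:7].[Ir+:5]<-1<-2<-3<-45([N:1](C)CC[O:2]5)<-[cH-]5[cH]4[cH]3[cH]1[cH]25`. We begin at the acetate end of the chain and walk inward, past the ester oxygen and two methylene groups, to a stereocentre bearing a methyl group. The next carbon is C6, a ketone carbon double-bonded to O7. On its far side, two further methylene groups lead to an alkene carbon that carries a dichloromethyl group and a chloromethylidene group. Then we cross to the second molecule and reach the metal, Ir5, which holds H5. N1 carries a methyl group and H1, and two carbons link N1 to O2, making a five-membered ring with Ir5.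

Energies and coordinates rest on the neural network potential OrbMol v2. The ligands on Ir5 at the start include cyclopentadienyl and an amino alkoxide. The whole is neutral, as the charges drawn on the metal and on its ring cancel. The drawing shows a transfer of two hydrogens, one from iridium and one from nitrogen, to a carbonyl group. In the drawing C6-H5 and O7-H1 form while Ir5-H5 and N1-H1 break. In the end drawing, the ketone has become a secondary alcohol, C6 is a new stereocentre, and Ir5 keeps both N1 and O2.

Do the alcohol and the metal fragment part company? At the start and at the end the two drawn molecules lie together as a single complex. How far has each hydrogen travelled at the top, and do the two travel in step? We follow H5 and H1 from their starting atoms. At the outset Ir5-H5 is 1.58 Å, at the top 1.84 Å, and N1-H1 is 1.02 Å at the outset and 1.24 Å at the top. At the transition state the hydride lies nearer to carbon than to the metal but still bridges both, and the proton is on the move. C6-H5 is 1.23 Å at the top and 1.10 Å at the finish. No length is given for O7-H1 at the saddle, where the method is less sure. At the finish O7-H1 is 0.97 Å. The angle Ir5-H5-C6 measures 154° at the top, and the angle N1-H1-O7 measures 168° at the top.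

Now we turn to the heavy atoms. O7-C6 is 1.22 Å at the outset, 1.33 Å at the top and 1.42 Å at the finish. Ir5-N1 reads 2.08 Å at the top, against 2.13 Å at the outset and 1.93 Å at the finish. At the top Ir5-O2 reads 2.01 Å; it is 2.07 Å at the outset and 1.97 Å at the finish.

What does the climb cost, and where does the walk end? OrbMol v2 approximates ωB97M-V/def2-TZVPD; a small network trained at that level on similar steps corrected its electronic energies. Zero-point energy is missing from the electronic energies, and a hydrogen moves in this step. Barriers count from the starting form, as gas-phase electronic energy. Reaching the top takes a barrier of 21.8 kcal/mol. The barrier starts from one arrangement and conformer of the partners, and a lower one is not ruled out. The second minimum sits 8.4 kcal/mol above the first. This is one step of the cycle, from a complex treated as already formed.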